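Look at this drawing and ask what sits on the reacting atoms: `C=[C:3]=[CH2:6].C=N[CH2:1][NH2:8]>>[H]/[N:8]=[CH:1]/N=C.C=[CH:3][CH3:6]`. Two carbon-hydrogen bonds form, a carbon-hydrogen bond breaks, a hydrogen-nitrogen bond breaks, a carbon-nitrogen single bond becomes a double bond and a carbon-carbon double bond becomes a single bond: this step and the other members of its class, steps that start from two molecules, taken from a public data set and computed anew, share this pattern of bonds. For the class it counts which bonds change and which of them share an atom, nothing else in the molecules; no member has more than 10 non-hydrogen atoms. What are you looking at? One partner is allene, three carbons in a row joined by two double bonds. C3 is its central carbon and carries no hydrogen; C6 is a methylene end, and a second methylene end is bonded to C3 as well. The other partner is an amine: C1 is a methylene carbon that carries the amino group, N8, and also an imine nitrogen, which is double-bonded to a methylene end of its own. Which hydrogens change partners? H1 comes from C1, and H8 comes from N8. C1-H1 breaks and C3-H1 forms; N8-H8 breaks and C6-H8 forms. C1-N8 rises to a double bond, and C6-C3 drops to a single bond. At the saddle point the reacting atoms C3, H1, C1, N8, H8 and C6 form a ring of six atoms. What comes out? You get propene, with its methyl group at C6, and a chain of two carbon-nitrogen double bonds in which C1 and N8 each bear one hydrogen. Barriers from the separated molecules, in electronic energy, in the gas phase, on geometries optimised at B3LYP-D3(BJ)/def2-SVP. Between B3LYP-D3(BJ)/def2-SVP and ωB97M-V/def2-TZVP this step's barrier moves by +12.3 kcal/mol: from 29.9 kcal/mol to 42.2 kcal/mol. Its class, 62 steps computed alike, has a median of +10.6 kcal/mol for that change, with eight of ten from +9.3 kcal/mol to +12.2 kcal/mol: this step lies over the upper end of that span. For a next step of this class computed alike, add the class's median to its barrier at B3LYP-D3(BJ)/def2-SVP and allow 1.6 kcal/mol either way for the barrier at ωB97M-V/def2-TZVP: in the class itself that held for eight of ten or more of the steps. On this step itself the barrier at B3LYP-D3(BJ)/def2-SVP lies 12.3 kcal/mol from the one at ωB97M-V/def2-TZVP; the median added brings it to 40.5 kcal/mol, 1.7 kcal/mol away: outside the allowance. The 62 steps counted include this step.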